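`CC(=O)O/C(C)=[C:2]1/[CH2:3][C:7](=O)[O:4]1`

Notes to self, reading the drawing outward from the reacting atoms: a methyl group and the oxygen of an acetate ester share one unlabelled alkene carbon, and the other end of that double bond is C2, a ring atom. The step as drawn: `CC(=O)O/C(C)=[C:2]1/[CH2:3][C:7](=O)[O:4]1>>CC(=O)OC(C)=[C:2]=[CH2:3].O=[C:7]=[O:4]`.

The step drawn here, read from left to right, is a loss of carbon dioxide from a 4-alkylidene beta-lactone to an allene.

The left-hand side is a single molecule, and it holds a four-membered ring. That ring runs C2, C3, C7, O4 and back to C2. C3 is a methylene carbon with two hydrogens. C7 is a carbonyl carbon, and its doubly bonded oxygen lies outside the ring. O4 is the ring oxygen, singly bonded to C2 and to C7.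

The right-hand side holds two separate molecules. One is the allene `[CH2:3]=[C:2]=C(C)OC(C)=O`, with C2 as its central carbon and C3 as its terminal methylene. The other is carbon dioxide, `O=[C:7]=[O:4]`, built from C7, O4 and the old carbonyl oxygen.

Two bonds break: C3-C7 and O4-C2. Neither side of the step joins a pair of atoms that the other side keeps apart, apart from those two breaks. C2-C3 rises to a double bond. C7-O4 rises to a double bond as well.

Both reaction energies are differences between the separate, relaxed molecules of the two sides, product side less reactant side; the class is one in which one molecule becomes two; a single level serves throughout, B3LYP-D3(BJ)/def2-SVP in the gas phase, for geometries and harmonic frequencies too. In electronic energy the reaction energy is 1.2 kcal/mol, with zero-point energy -1.8 kcal/mol: this step's correction comes to -3.0 kcal/mol. Every vibration keeps some energy even at absolute zero, its zero-point energy; one molecule ends as two, so some vibrations have turned into free motion, and the product side holds less zero-point energy. Over all 8,144 computed steps in which one molecule becomes two, whatever their class, none larger than 24 non-hydrogen atoms, the median correction is -3.8 kcal/mol, four in five from -5.0 kcal/mol to -2.4 kcal/mol; so a step of no known class is estimated by its electronic reaction energy less 3.8 kcal/mol, with 1.4 kcal/mol as the margin. Counting this class alone, 60 steps give a median correction of -3.1 kcal/mol, four in five between -3.3 kcal/mol and -2.9 kcal/mol; this step lies inside that range. To estimate the reaction energy with zero-point energy of a further step of this class, take 3.1 kcal/mol off its electronic reaction energy and allow 0.2 kcal/mol, as far as that range reaches from the median; the two margins come from how far the corrections scatter; the error of the level itself is in neither. For this step the coarser estimate is -2.6 kcal/mol, the computed value -1.8 kcal/mol: 0.8 kcal/mol away, inside the coarser rule's margin of 1.4 kcal/mol. With the class known, 1.2 kcal/mol less 3.1 kcal/mol comes to -1.9 kcal/mol, which leaves 0.1 kcal/mol to the computed -1.8 kcal/mol, inside the class's margin of 0.2 kcal/mol; on this step the class's rule is the closer of the two.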